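Bonds to make and break in `CC(C)[C@@H:1]([C:5]#[CH:3])[O:4][S:6]C>>CC(C)[CH:1]=[C:5]=[CH:3][S@:6](C)=[O:4]`: C3-S6 forms and C1-O4 breaks. The step drawn here, read from left to right, is a [2,3]-sigmatropic rearrangement of a propargylic sulfenate to an allenyl sulfoxide. The reactant `[CH:3]#[C:5][C@@H:1]([O:4][S:6]C)C(C)C` has its stereocentre at C1, which bears a hydrogen, an isopropyl group, O4 and the alkyne carbon C5. C5 is triple-bonded to the terminal carbon C3, which carries one hydrogen. O4 is singly bonded to S6, a divalent sulfur that also bears a methyl group. At the saddle point the reacting atoms form a ring of five atoms. In the product `CC(C)[CH:1]=[C:5]=[CH:3][S@:6](C)=[O:4]`, C5-C1 rises to a double bond, C3-C5 drops to a double bond, and O4-S6 rises to a double bond. C5 now stands in the middle of an allene, and S6 is a stereocentre bearing C3, O4 and the methyl group. Gas phase, electronic energies, barriers from the reactant at its lowest located minimum; the geometries come from B3LYP-D3(BJ)/def2-SVP. From M06-2X/def2-TZVP to ωB97M-V/def2-TZVP this step's barrier goes from 25.6 kcal/mol to 23.9 kcal/mol: by -1.7 kcal/mol. In its class, 138 steps computed alike, the same change comes to -1.9 kcal/mol in the median and to between -2.5 kcal/mol and -1.2 kcal/mol in eight of ten: this step lies inside that span. Take what M06-2X/def2-TZVP gives for the barrier of a next step computed alike, add the class's median, and the result estimates the ωB97M-V/def2-TZVP barrier within an allowance of 0.7 kcal/mol: it held in eight of ten or more of these steps. With nothing added this step's barriers at M06-2X/def2-TZVP and at ωB97M-V/def2-TZVP lie 1.7 kcal/mol apart; the class's median added gives a sum of 23.7 kcal/mol, 0.2 kcal/mol away: within the allowance. This step does not belong to the 138 steps counted.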